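Exam question: trace the step below from its reactant end to its product end, and state where the transition state lies and how high the barrier is.

The answer starts at the reactant end, with the reaction as drawn: `[CH:6]#[N+:5][CH2-:9].C/[CH:2]=[N:1]/c1ccc(Cl)cc1>>C[C@H:2]1[CH:6]=[N:5][CH2:9][N:1]1c1ccc(Cl)cc1`. The step drawn here, read from left to right, is a 1,3-dipolar cycloaddition of a nitrile ylide to an imine.

The nitrile ylide `[CH:6]#[N+:5][CH2-:9]` has three heavy atoms in a chain. C6 bears one hydrogen and is triply bonded to N5; N5 carries the formal positive charge; C9 is a methylene end with the formal negative charge. The imine `C/[CH:2]=[N:1]/c1ccc(Cl)cc1` has a double bond between C2 and N1. C2 bears a methyl group and one hydrogen, and N1 bears the chlorophenyl group.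

Comparing the two sides of the arrow, two bonds form: C6-C2 and C9-N1. C2-N1 drops to a single bond. C6 and N5 are triply bonded on the left and doubly bonded on the right. The product `C[C@H:2]1[CH:6]=[N:5][CH2:9][N:1]1c1ccc(Cl)cc1` holds a five-membered ring. In it, N1 is linked to C2, C9 and the chlorophenyl group, C9 is linked to N1 and N5, and C2 keeps its methyl group and its hydrogen and is a stereocentre. The product carries no formal charge.

What the drawing leaves open is the energy along the path. Here energies are given in electronic energy at B3LYP-D3(BJ)/def2-SVP in the gas phase, unless something else is named, and a barrier is counted from the complex of the two partners. Likewise, bond orders are Wiberg bond orders in the IAO basis.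

The atoms to look at on the way are C6 and C2, and C9 and N1. For these four atoms, at 24% of the stretch of the path in which the bonds change the electronic energy at B3LYP-D3(BJ)/def2-SVP in the gas phase is 7.9 kcal/mol above the complex of the two partners, with C6-C2 at 2.34 Å (bond order 0.21), C9-N1 at 2.55 Å (0.11).

Where does the transition state lie? The transition state lies at 35% of the stretch of the path in which the bonds change.

How high is the barrier? The calculation gives a barrier of 9.2 kcal/mol in electronic energy above the complex of the two partners at B3LYP-D3(BJ)/def2-SVP in the gas phase, and beside it stands a barrier of 10.3 kcal/mol in electronic energy above the complex of the two partners at ωB97M-V/def2-TZVP//B3LYP-D3(BJ)/def2-SVP in the gas phase.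

How far have the bond changes come at the transition state? Judged by how far the bond changes have come at the transition state, 27% on average (under 40% early, over 60% late), the transition state is early; the per cent of the stretch says where it lies on the way, which is another measure. The path runs in one stage.

C6-C2 and C9-N1 are again the bonds to look at, and here at 100% of the stretch of the path in which the bonds change the electronic energy at B3LYP-D3(BJ)/def2-SVP in the gas phase is 41.8 kcal/mol below the complex of the two partners, with C6-C2 at 1.52 Å (bond order 0.98), C9-N1 at 1.64 Å (0.89).

At 100% of that stretch the path is not yet at its end: the energy there lies 14.8 kcal/mol above the minimum at the product end of the path. Over the whole path there is a reaction energy in electronic energy between the minima at the two ends of the path at B3LYP-D3(BJ)/def2-SVP in the gas phase that comes to -56.6 kcal/mol.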